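`[CH2:2]=[CH:3][CH:5]=[CH2:7].C1CC1[CH:9]=[O:1]>>C1CC1[C@@H:9]1[CH2:2][CH:3]=[CH:5][CH2:7][O:1]1`

`O=[N+]([O-])/[CH:7]=[CH:5]/[CH:3]=[CH2:2].C1CC1[CH:9]=[O:1]>>O=[N+]([O-])[C@H:7]1[CH:5]=[CH:3][CH2:2][C@@H:9](C2CC2)[O:1]1`

Each of the two reactions drawn here, read from left to right, is a hetero-Diels-Alder reaction of a diene with a heterodienophile.

One swap separates the two drawings: where the hydrogen member has a hydrogen on C7, the nitro member has a nitro group. The diene of the hydrogen member is butadiene, a chain of four carbons, C2, C3, C5 and C7, with double bonds at C2-C3 and C5-C7. The diene of the nitro member has that chain with the nitrogen of the nitro group attached to C7, and its C5-C7 double bond is drawn trans. The partner in both members is cyclopropanecarbaldehyde, an aldehyde whose carbon, C9, carries a cyclopropyl ring and is double-bonded to O1. In both members two bonds form, C2-C9 and C7-O1. C9-O1 drops to a single bond, C2-C3 drops to a single bond, C5-C7 drops to a single bond, and C3-C5 rises to a double bond. The nitro group stands on an atom that gains a bond: C7, one end of the diene, takes O1. Each product is a six-membered ring of O1, C9, C2, C3, C5 and C7, with a cyclopropyl ring on C9. The hydrogen member's product has one stereocentre, C9. The nitro member's product has two, C9 and C7, and C7 bears the nitro group.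

For either member a barrier is the height above the separated molecules; all barriers here are electronic energies in the gas phase; a gap is called only where it is larger than 1.0 kcal/mol; one set of geometries, from B3LYP-D3(BJ)/def2-SVP, serves both levels.

At B3LYP/def2-SVP the barrier is 31.7 kcal/mol for the hydrogen member and 34.5 kcal/mol for the nitro member; the gap is 2.8 kcal/mol, and the lower barrier is the hydrogen member's.

The barriers at B3LYP-D3(BJ)/def2-SVP are 24.4 kcal/mol for the hydrogen member and 26.6 kcal/mol for the nitro member, a gap of 2.2 kcal/mol with the hydrogen member as the lower.

With the change of level the hydrogen member's barrier moves by -7.3 kcal/mol and the nitro member's by -7.9 kcal/mol; with its sign, as the nitro member's barrier less the hydrogen member's, the gap reads +2.8 kcal/mol and then +2.2 kcal/mol: a move of 0.6 kcal/mol.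

With 509 pairs of 516 reactions of this class counted, 7.2 kcal/mol is the median size of a barrier's move and 0.3 kcal/mol that of a gap's; eight of ten gaps move by 0.8 kcal/mol or less; the order that is called at B3LYP/def2-SVP, in 349 pairs, stands at B3LYP-D3(BJ)/def2-SVP in 322, is turned round in 2 and is too close to call in 25; this pair is one of those counted.

Where a further pair of the class comes in, the gap at B3LYP/def2-SVP stands for the gap at B3LYP-D3(BJ)/def2-SVP, give or take 0.8 kcal/mol in eight cases of ten; a single barrier is another matter: its median move, 7.2 kcal/mol, is at least twice the gap's, 0.3 kcal/mol; these numbers leave aside how near either level comes to the truth.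

This pair's own move of the gap, 0.6 kcal/mol, lies within the 0.8 kcal/mol that covers eight cases of ten; the hydrogen member has the lower barrier at B3LYP/def2-SVP and at B3LYP-D3(BJ)/def2-SVP alike: the order holds.

How often such an estimate holds was counted on some computed cases of the class; for further cases it may hold less often.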